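The reaction as drawn is `C[CH-:8]/[NH+:4]=[N:9]\O.C[CH2:3]C>>C[CH:8]([NH:4][NH:9]O)[CH:3](C)C`. On the left, C8 carries a methyl group, one hydrogen and a formal negative charge. It is bonded to N4, which carries one hydrogen and a formal positive charge. N4 is doubly bonded to N9, and N9 carries a hydroxy group. The partner is propane: C3 is its central carbon, with two methyl groups on it and H3 as one of its two hydrogens. On the right, C3 stands on C8 with both its methyl groups, and the former H3 stands on N9 beside the hydroxy group. The product as drawn has no formal charge. So much can be read off the drawings: C8-C3 forms, N9-H3 forms and C3-H3 breaks, all in the same step.

A barrier for this step is a barrier at some level, so what has to be known is which one. The saddle point and the minima on both sides were optimised at B3LYP-D3(BJ)/def2-SVP in the gas phase, and every other level here is a single point on those geometries. How high is the barrier at the geometry's own level? What do the other levels give on the same structures? How far does each differ from the geometry's own level?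

Unless something else is named, an energy here is an electronic energy at B3LYP-D3(BJ)/def2-SVP in the gas phase, and a barrier is counted from the separated molecules. For this step the calculation finds a barrier of 41.6 kcal/mol in electronic energy above the separated molecules at B3LYP-D3(BJ)/def2-SVP in the gas phase.

What does a single point give when the dispersion term is left off? That single point comes out with a barrier of 48.3 kcal/mol in electronic energy above the separated molecules at B3LYP/def2-SVP//B3LYP-D3(BJ)/def2-SVP in the gas phase. The next single point changes both functional and basis set, and it arrives at a barrier of 43.6 kcal/mol in electronic energy above the separated molecules at M06-2X/def2-TZVP//B3LYP-D3(BJ)/def2-SVP in the gas phase. A further single point, with another functional on that same basis set, comes to a barrier of 42.7 kcal/mol in electronic energy above the separated molecules at ωB97M-V/def2-TZVP//B3LYP-D3(BJ)/def2-SVP in the gas phase.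

Now the differences, taken in the same order. Start with the dispersion term: at B3LYP-D3(BJ)/def2-SVP, in electronic energy, the D3(BJ) dispersion term lowers the barrier, counted from the separated molecules, by 6.7 kcal/mol. For the single point that changes functional and basis set, going from B3LYP-D3(BJ)/def2-SVP to M06-2X/def2-TZVP//B3LYP-D3(BJ)/def2-SVP, in electronic energy in the gas phase, raises the barrier, counted from the separated molecules, by 2.0 kcal/mol. For the remaining single point, going from B3LYP-D3(BJ)/def2-SVP to ωB97M-V/def2-TZVP//B3LYP-D3(BJ)/def2-SVP, in electronic energy in the gas phase, raises the barrier, counted from the separated molecules, by 1.1 kcal/mol.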